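`CC[C@@:5]1(C2CC2)[CH2:9][C:7](=O)[O:1]1>>CC[C:5](C1CC1)=[CH2:9].O=[C:7]=[O:1]`

`CC[C@@:5]1(c2ccccc2Cl)[CH2:9][C:7](=O)[O:1]1>>CC[C:5](c1ccccc1Cl)=[CH2:9].O=[C:7]=[O:1]`

The two reactions drawn here belong to one class: read from left to right, each is a loss of carbon dioxide from a beta-lactone ([2+2] cycloreversion to an alkene).

One group differs between the two structures, and it sits on C5, itself a reacting atom: the cyclopropyl member carries a cyclopropyl ring there, the 2-chlorophenyl member a benzene ring with chlorine on the ring carbon next to the one bonded to C5. Everything else in the two reactants is drawn alike. Each reactant is a four-membered lactone ring. The ring runs C5, C9, C7, O1 and back to C5. C5 also holds an ethyl group, which makes it a quaternary ring carbon. C9 is a ring methylene. C7 is the carbonyl carbon of the ring ester, and O1 is the ring oxygen joining it to C5. The bond changes are shared by both reactions. C9-C7 breaks and C5-O1 breaks, so the ring opens into two fragments. C9-C5 rises to a double bond. O1-C7 rises to a double bond. The products of each reaction are carbon dioxide, built from C7 and its two oxygens, and an alkene with C9 as its methylene end and the ethyl group and the varied group on C5.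

The zero of both barriers is the reactant at its lowest located minimum; gaps of 1.0 kcal/mol or less are left uncalled; electronic energy and the gas phase hold for every barrier here; no structure is optimised anew for either level: the geometries are those of B3LYP-D3(BJ)/def2-SVP.

At M06-2X/def2-TZVP, the cyclopropyl member has a barrier of 35.7 kcal/mol and the 2-chlorophenyl member one of 41.7 kcal/mol; the gap is 6.0 kcal/mol, and the lower barrier is the cyclopropyl member's.

The cyclopropyl member comes to a barrier of 35.6 kcal/mol at ωB97M-V/def2-TZVP, the 2-chlorophenyl member to one of 41.3 kcal/mol; the cyclopropyl member's is the lower by 5.7 kcal/mol.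

The cyclopropyl member's barrier moves by -0.1 kcal/mol from M06-2X/def2-TZVP to ωB97M-V/def2-TZVP, the 2-chlorophenyl member's by -0.4 kcal/mol; the gap between the two, counted as the 2-chlorophenyl member's barrier less the cyclopropyl member's, changes from +6.0 kcal/mol to +5.7 kcal/mol, by 0.3 kcal/mol.

Over 196 counted pairs, made of 106 reactions of this class, a single barrier moves by a median of 0.6 kcal/mol, the gap of a pair by a median of 0.3 kcal/mol, signs left aside; eight of ten gaps keep within 0.5 kcal/mol; counted over the 145 pairs whose gap is called at M06-2X/def2-TZVP: the same order at ωB97M-V/def2-TZVP in 139, the other order in none, too close to call in 6; the count holds this pair too.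

For a further pair of this class, the estimate of the gap at ωB97M-V/def2-TZVP is the gap at M06-2X/def2-TZVP, to within 0.5 kcal/mol in eight cases of ten; a single barrier is another matter: its median move, 0.6 kcal/mol, is at least twice the gap's, 0.3 kcal/mol; these numbers are on the change of level alone, not on how true either level is.

For this pair the gap's move is 0.3 kcal/mol: within the 0.5 kcal/mol of eight in ten; and the order stands: the lower barrier is the cyclopropyl member's at M06-2X/def2-TZVP and at ωB97M-V/def2-TZVP.

How often such an estimate holds was counted on some computed cases of the class; for further cases it may hold less often.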